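Start with the groups at the reacting atoms in the drawing, `[H]/[N:2]=[C:6]([O:7]C)/[C:5](C)=[C:1](/C)N>>C[O:7][C:1](C)(N)[C:5](C)=[C:6]=[NH:2]`: C6 carries the methoxy group through O7 as well as the imine nitrogen N2, and C1 carries a methyl group and an amino group. What changes in this step is this: a carbon-oxygen bond forms, a carbon-oxygen bond breaks, a carbon-carbon single bond becomes a double bond and a carbon-carbon double bond becomes a single bond; the class of this step holds steps that start from one molecule, taken from two public data sets and computed anew, that share one pattern of such changes with it. The class takes in which changing bonds share an atom and leaves out all else in a structure; in size the members go up to 10 non-hydrogen atoms.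

The starting material is an open-chain methyl imidate: N2 is doubly bonded to C6 and bears one hydrogen, and C6 is joined by a single bond to C5. C5 carries a methyl group of its own and is doubly bonded to C1. The carbon-carbon double bond with the amino group on it makes that half of the molecule an enamine. The methoxy group is the part that travels: C6-O7 breaks and C1-O7 forms, carrying the oxygen across C5 from one end of the carbon chain to the other. C5-C1 drops to a single bond and C6-C5 rises to a double bond. At the saddle point four of the five labelled atoms form a ring, and the other one lies outside it. The product is a ketenimine: C6 now bears no oxygen and stands between two double bonds, to C5 and to N2, while C1 is a saturated carbon bearing the methoxy group, the amino group and a methyl group.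

Counted from the minimum at the reactant end of the path: electronic energies, gas phase, geometries from B3LYP-D3(BJ)/def2-SVP throughout. This step's barrier is 55.9 kcal/mol at B3LYP/def2-SVP and 55.1 kcal/mol at B3LYP-D3(BJ)/def2-SVP: it moves by -0.8 kcal/mol. The 302 steps of its class computed alike show -0.4 kcal/mol in the median for that change, eight of ten between -1.1 kcal/mol and +0.2 kcal/mol: this step lies inside that span. In the median the class hardly moves, by -0.4 kcal/mol: what matters is the allowance; the barrier at B3LYP-D3(BJ)/def2-SVP of a next step computed alike is estimated by its barrier at B3LYP/def2-SVP with the class's median added, give or take 0.7 kcal/mol: of the steps counted, eight of ten or more bear that out. This step's own two misses: 0.8 kcal/mol with nothing added, 0.4 kcal/mol with the median added (55.5 kcal/mol against 55.1 kcal/mol); the second is within the allowance. The 302 steps counted include this step.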